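`FC(F)(F)[C:5]([CH:2]=[CH2:1])=[CH2:3].O=C[C:7](Cl)=[CH2:8]`

Six carbon atoms, C1, C2, C5, C3, C7 and C8, make up the ring in which the bonds of this reaction change. Four of them belong to the diene `FC(F)(F)[C:5]([CH:2]=[CH2:1])=[CH2:3]`, an open chain of the sequence C1, C2, C5, C3. Here C1 and C3 are methylene ends, C2 carries one hydrogen, and the inner carbon C5 carries the trifluoromethyl group. C1 is double-bonded to C2, C2 is single-bonded to C5, and C5 is double-bonded to C3. The other two ring atoms belong to the alkene `O=C[C:7](Cl)=[CH2:8]`. In this molecule, C8 is a methylene end, double-bonded to C7, and C7 bears a chlorine atom and a formyl group. The formyl carbon is therefore directly attached to the alkene, and the chlorine shares the same alkene carbon.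

The two molecules meet on the endo path, with the diene s-cis. The bond C1-C8 forms at one end of the diene, and the bond C3-C7 forms at the other. Nothing breaks outright, and no hydrogen moves. Within the diene, C2-C5 rises to a double bond, while C1-C2 drops to a single bond and C5-C3 drops to a single bond. In the alkene, C8-C7 drops to a single bond.

The product is the cyclohexene `O=C[C@@:7]1(Cl)[CH2:8][CH2:1][CH:2]=[C:5](C(F)(F)F)[CH2:3]1`. Its ring runs C1, C2, C5, C3, C7, C8 and back to C1, and its one ring double bond joins C2 and C5. The trifluoromethyl group stays on C5, which is now an alkene carbon of the ring. The chlorine atom and the intact formyl group both stay on C7, now a stereocentre with four different substituents. The methylene C3 stands between C5 and C7, and the adjacent methylenes C1 and C8 link C2 to C7 along the other side of the ring.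

As drawn, this reaction is a Diels-Alder reaction; a card of that class is counted over 43 such reactions that we have computed ourselves, each with a path that joins its two ends; all of them are computed here along the path that puts the dienophile's carbonyl, cyano or nitro group endo (under the diene, towards its two inner carbons) and places the carbon that bears it 1,3 to the diene's substituted carbon on the new ring, and pair a 2-substituted open-chain diene with a 1,1-disubstituted alkene. Energies are electronic energies at ωB97M-V/def2-TZVP//B3LYP-D3(BJ)/def2-SVP in the gas phase; a barrier counts from the separated molecules. The card's median barrier is 16.9 kcal/mol, and eight of ten of its barriers lie between 14.4 kcal/mol and 19.2 kcal/mol. The card's test on itself: each member is left out in turn and given the median of the others; the mean absolute error is 1.6 kcal/mol, and 63% of the estimates lie within two kcal/mol. Made without this reaction, the estimate is 17.0 kcal/mol. Calculated, the barrier is 15.0 kcal/mol. This barrier lies inside the span in which eight of ten of the card's barriers lie. The estimate missed by 2.0 kcal/mol, too high; that is about as large as the card's mean error of 1.6 kcal/mol. At the saddle point, for C1-C8 the card's middle eight tenths run from 1.98 Å to 2.11 Å, the card's estimate is 2.04 Å, the calculated length 2.05 Å; for C3-C7 the card's middle eight tenths run from 2.44 Å to 2.68 Å, the card's estimate is 2.54 Å, the calculated length 2.59 Å. Judged by how far the bond changes have come, the transition state is early.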